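Student: Which bonds change in `N#Cc1cccc([S@@:3](=O)[O:2][CH2:9][C:5]#[CH:7])c1>>N#Cc1cccc([S@:3](=O)([CH:7]=[C:5]=[CH2:9])=[O:2])c1`, and how high is the barrier of this step?

Tutor: Begin with the ring of five reacting atoms at the saddle point: S3, O2, C9, C5 and C7. The step drawn here, read from left to right, is a [2,3] rearrangement of a propargyl sulfinate to an allenyl sulfone. In the reactant, S3 carries three groups: a terminal oxygen drawn with a double bond, the oxygen O2 on a single bond, and a benzene ring with a cyano group meta to the sulfur. O2 is also bonded to the methylene carbon C9, and C9 is bonded to the alkyne carbon C5, which bears no hydrogen. C5 is triply bonded to the terminal alkyne carbon C7, which bears one hydrogen. Two bonds are made or broken as drawn: C7-S3 forms and C9-O2 breaks. In the product, O2-S3 rises to a double bond, and S3 is a sulfone sulfur with two oxygens, the benzene ring and C7 on it. C5-C9 rises to a double bond and C7-C5 is now a double bond, which gives an allene: C7 bears the sulfur and one hydrogen, C5 bears no hydrogen, and C9 is a terminal methylene end.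

Both barriers count from the reactant at its lowest located minimum, at B3LYP-D3(BJ)/def2-SVP, with geometries and harmonic frequencies of that level, as an ideal gas at 298.15 K and 1 atm; in this class one molecule passes through the saddle point. A free energy of activation holds more than the electronic barrier: the changes in zero-point energy and thermal enthalpy, and the entropy change times minus the temperature. This step has an electronic barrier of 33.4 kcal/mol; in free energy it stands at 35.1 kcal/mol: a correction of +1.7 kcal/mol. Counted over 30 of the class's steps, the correction has a median of +1.6 kcal/mol; the middle four fifths reach from 0.0 kcal/mol to +2.3 kcal/mol; the step told here lies inside that range. Adding 1.6 kcal/mol to the electronic barrier of each of these steps gave the one in free energy to within 1.6 kcal/mol in at least four cases in five: the margin to keep. For this step the sum is 35.0 kcal/mol, the computed barrier 35.1 kcal/mol: a gap of 0.1 kcal/mol, inside the margin.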